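Bonds to make and break, read off the labels: `c1ccc([NH2+:9][BH3-:5])cc1.C[CH:3]=[O:7]>>c1ccc([NH:9][BH2:5])cc1.C[CH2:3][OH:7]`. As drawn, from left to right, this step is a transfer of two hydrogens from an amine borane to a carbonyl group.

Notes on the left side. The amine borane has a phenyl ring on N9, a formal plus charge on N9 and a formal minus charge on B5. N9 carries two hydrogens, H9 being one of them, and B5 carries three, H5 being one of them. Its partner is acetaldehyde, with a methyl group on the carbonyl carbon C3 and a drawn double bond from C3 to O7.

New on the product side are H9-O7 and H5-C3. Gone are H9-N9 and B5-H5. Each hydrogen therefore changes molecule: H5 passes from boron to carbon, H9 from nitrogen to oxygen. C3-O7 drops to a single bond.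

Notes on the right side. The carbonyl partner has become ethanol, with C3 as its carbon bearing the hydroxyl group and O7 as the hydroxyl oxygen. The other product is the neutral boron-nitrogen molecule: the formal charges are gone, N9 has one hydrogen and the phenyl ring, and B5 has two hydrogens.

In this class two molecules become two others; a single level serves throughout, B3LYP-D3(BJ)/def2-SVP in the gas phase, for geometries and harmonic frequencies too; for both reaction energies the reactant side's energy is taken off the product side's: a difference between the separate, relaxed molecules of the two sides; 298.15 K, every species an ideal gas at 1 atm. This step has an electronic reaction energy of -25.2 kcal/mol; in free energy it stands at -22.3 kcal/mol: a correction of +2.9 kcal/mol. By itself the entropy term is +0.9 kcal/mol: no molecule is gained or lost, so little free motion is traded for vibration or back; zero-point energy and thermal enthalpy make up the other +2.0 kcal/mol of the correction. Leaving the class aside and counting all 2,071 computed steps in which two molecules become two others, none larger than 23 non-hydrogen atoms, the median correction is +1.9 kcal/mol, four in five from +0.1 kcal/mol to +3.7 kcal/mol; without a class to go by, the estimate is the electronic reaction energy plus 1.9 kcal/mol, give or take 1.8 kcal/mol. A step run backwards has the opposite correction, though, so that estimate holds only for steps like those counted. Narrowed to this class (296 counted steps) the median correction is +2.2 kcal/mol and four in five fall between +1.1 kcal/mol and +2.9 kcal/mol; this step's own correction lies at the upper end of that range. The class's rule gives a further step's reaction energy in free energy as its electronic reaction energy plus 2.2 kcal/mol, give or take 1.1 kcal/mol (how far that range reaches from its median); what the margin covers is the correction's spread, not the error of a reaction energy. This step by the coarser rule: -23.3 kcal/mol, against -22.3 kcal/mol from the calculation, a gap of 1.0 kcal/mol, inside that rule's margin of 1.8 kcal/mol. The class's rule, worked likewise: -25.2 kcal/mol plus 2.2 kcal/mol gives -23.0 kcal/mol, 0.7 kcal/mol from the computed -22.3 kcal/mol, inside the class's margin of 1.1 kcal/mol; here the class's rule comes nearer.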